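How far does the barrier of this step differ from one level of theory to the next?

Start with the drawing: `c1cncc(/[CH:1]=[CH:8]\[CH:2]=[CH:9]/[CH:4]=[CH2:7])c1>>c1cncc([C@H:1]2[CH2:7][CH:4]=[CH:9][CH:2]=[CH:8]2)c1` A pyridine ring sits on C1, joined through a ring carbon next but one to the ring nitrogen. C1 is one end of an open chain of six carbons, and along the chain the atoms run C1, C8, C2, C9, C4, C7. The double bonds stand at C1-C8, C2-C9 and C4-C7. The other end, C7, is a methylene end and carries no group.

C7-C1 is the new bond. C8-C1, C9-C2 and C7-C4 each drop to a single bond, while C2-C8 and C4-C9 each rise to a double bond. The product has a ring of six carbons that bears the pyridine ring.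

The step drawn here, read from left to right, is a 6 pi electrocyclic ring closure.

The saddle point and the minima on both sides were optimised at B3LYP-D3(BJ)/def2-SVP, and every other level is a single point on those geometries. What barrier does each level give? What reaction energy? And by how much does each barrier differ from the one at the geometry's own level?

One convention comes in here: the setting, unless another is named: electronic energy, B3LYP-D3(BJ)/def2-SVP, the gas phase, with a barrier measured from the reactant at its lowest located minimum. For the climb from the open chain to the saddle point, the barrier in electronic energy above the reactant at its lowest located minimum in the gas phase, always with the saddle point and the minima on both sides as optimised at B3LYP-D3(BJ)/def2-SVP, comes to 30.5 kcal/mol at B3LYP-D3(BJ)/def2-SVP, 34.6 kcal/mol at B3LYP/6-31G(d), 34.6 kcal/mol at B3LYP/def2-SVP, 32.2 kcal/mol at M06-2X/6-31G(d), 29.1 kcal/mol at PBE0-D3(BJ)/def2-SVP and 32.4 kcal/mol at ωB97M-V/def2-TZVP.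

Now the reaction energies, on the same geometries. Closing the ring comes with a reaction energy that comes to -13.5 kcal/mol in electronic energy between the reactant and the product, each at its lowest located minimum at B3LYP-D3(BJ)/def2-SVP in the gas phase. The first single point yields a reaction energy that comes to -9.8 kcal/mol in electronic energy between the reactant and the product, each at its lowest located minimum at B3LYP/6-31G(d)//B3LYP-D3(BJ)/def2-SVP in the gas phase. Next comes a reaction energy that comes to -10.1 kcal/mol in electronic energy between the reactant and the product, each at its lowest located minimum at B3LYP/def2-SVP//B3LYP-D3(BJ)/def2-SVP in the gas phase. The third single point yields a reaction energy that comes to -18.1 kcal/mol in electronic energy between the reactant and the product, each at its lowest located minimum at M06-2X/6-31G(d)//B3LYP-D3(BJ)/def2-SVP in the gas phase. The fourth gives a reaction energy that comes to -19.2 kcal/mol in electronic energy between the reactant and the product, each at its lowest located minimum at PBE0-D3(BJ)/def2-SVP//B3LYP-D3(BJ)/def2-SVP in the gas phase. The fifth gives a reaction energy that comes to -18.4 kcal/mol in electronic energy between the reactant and the product, each at its lowest located minimum at ωB97M-V/def2-TZVP//B3LYP-D3(BJ)/def2-SVP in the gas phase.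

Now set each single point against the geometry's own level, in the same sequence. Take the first: in electronic energy in the gas phase, the change from B3LYP-D3(BJ)/def2-SVP to B3LYP/6-31G(d)//B3LYP-D3(BJ)/def2-SVP raises the barrier, counted from the reactant at its lowest located minimum, by 4.1 kcal/mol. For the second, in electronic energy in the gas phase, the change from B3LYP-D3(BJ)/def2-SVP to B3LYP/def2-SVP//B3LYP-D3(BJ)/def2-SVP raises the barrier, counted from the reactant at its lowest located minimum, by 4.1 kcal/mol. Turning to the third, in electronic energy in the gas phase, the change from B3LYP-D3(BJ)/def2-SVP to M06-2X/6-31G(d)//B3LYP-D3(BJ)/def2-SVP raises the barrier, counted from the reactant at its lowest located minimum, by 1.7 kcal/mol. With the fourth, in electronic energy in the gas phase, the change from B3LYP-D3(BJ)/def2-SVP to PBE0-D3(BJ)/def2-SVP//B3LYP-D3(BJ)/def2-SVP lowers the barrier, counted from the reactant at its lowest located minimum, by 1.4 kcal/mol. And for the fifth, in electronic energy in the gas phase, the change from B3LYP-D3(BJ)/def2-SVP to ωB97M-V/def2-TZVP//B3LYP-D3(BJ)/def2-SVP raises the barrier, counted from the reactant at its lowest located minimum, by 1.9 kcal/mol.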